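Read the drawing first: `C/[CH:6]=[CH:10]/C.N#Cc1ccc([C:8](=[O:3])[O:2][OH:4])cc1>>C[C@@H:6]1[C@@H:10](C)[O:4]1.N#Cc1ccc([C:8]([OH:3])=[O:2])cc1`. The alkene `C/[CH:6]=[CH:10]/C` has one methyl group on C6 and one on C10. The peroxy acid `N#Cc1ccc([C:8](=[O:3])[O:2][OH:4])cc1` has O3 and O2 on C8, then O4 on O2 and H4 on O4, and the 4-cyanophenyl group is the third group on C8. The partner in the other member, `[O:3]=[C:8]([O:2][OH:4])c1ccc(Cl)cc1`, has the 4-chlorophenyl group there. That aryl group is the one change: it stands on C8, next to O2 and O3, and its cyano or chloro substituent sits at the para position of the ring. As drawn, C6-O4, C10-O4 and H4-O3 form, O4-H4 and O4-O2 break, C6-C10 and C8-O3 each drop to a single bond, and O2-C8 rises to a double bond.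

From the structures alone the forecaster reasoned that the alkene would be the nucleophile and the peroxy acid the electrophile. The forecaster judged the chloro group a weak withdrawing group. The cyano group was thought to withdraw much more strongly and to make the peroxide oxygen more electrophilic. The forecaster argued that the cyano group would also stabilize the negative charge developing on the carboxylate portion. The forecaster reasoned that the distance from the ring to the reacting oxygen would keep the effect limited. The forecaster expected the cyano member to have the lower barrier and named a figure for the gap.

Unless something else is named, barriers are counted from the separated molecules and given in electronic energy, in the gas phase, at ωB97M-V/def2-TZVP//B3LYP-D3(BJ)/def2-SVP. On the direction, the blind forecast that the 4-cyanophenyl member would have the lower barrier holds: the barrier in electronic energy above the separated molecules at ωB97M-V/def2-TZVP//B3LYP-D3(BJ)/def2-SVP in the gas phase for the 4-chlorophenyl member, 19.5 kcal/mol, is higher than that for the 4-cyanophenyl member, 18.2 kcal/mol. The blind forecast of 1.5 kcal/mol for the gap by which the 4-cyanophenyl member would lie below the other, both barriers taken in electronic energy above the separated molecules at ωB97M-V/def2-TZVP//B3LYP-D3(BJ)/def2-SVP in the gas phase, came out 0.2 kcal/mol too large, which counts as a hit. In the calculation, the barrier in electronic energy above the separated molecules at ωB97M-V/def2-TZVP//B3LYP-D3(BJ)/def2-SVP in the gas phase of the 4-cyanophenyl member lies 1.3 kcal/mol below that of the 4-chlorophenyl member.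

Now each member's saddle point. For how far each bond has come, the bond orders are of Wiberg's kind, in the IAO basis, at B3LYP-D3(BJ)/def2-SVP. The transition state is early in both members. The bonds to ask about next are the two new ones at O4. C6-O4 at the transition state of the 4-cyanophenyl member, 2.15 Å, is longer than that bond at the transition state of the 4-chlorophenyl member, 2.09 Å. In the 4-cyanophenyl member, C10-O4 at the transition state of the 4-cyanophenyl member, 2.11 Å, is shorter than C6-O4, 2.15 Å, and at the transition state of the 4-cyanophenyl member, C10-O4 and C6-O4 are about equally far along. In the 4-chlorophenyl member, C6-O4 at the transition state of the 4-chlorophenyl member, 2.09 Å, is shorter than C10-O4, 2.13 Å, and at the transition state of the 4-chlorophenyl member, C6-O4 and C10-O4 are about equally far along.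

The two members are about the same in the C10-O4 distance, the H4-O3 distance, the O4-H4 distance, the O4-O2 distance, the mean share of their change in bond order that the several forming and breaking bonds have made and the synchronicity, all at the transition state. The optimised structure of the 4-cyanophenyl member has lengths of 2.15 Å for C6-O4 and 2.11 Å for C10-O4 and 1.67 Å for H4-O3 and 1.00 Å for O4-H4 and 1.80 Å for O4-O2 at the transition state of the 4-cyanophenyl member. The 4-chlorophenyl member has lengths of 2.09 Å for C6-O4 and 2.13 Å for C10-O4 and 1.64 Å for H4-O3 and 1.01 Å for O4-H4 and 1.81 Å for O4-O2 at the transition state of the 4-chlorophenyl member.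

Then the peroxide bond within each member. For the 4-cyanophenyl case, O4-O2 is further along than H4-O3 at the transition state of the 4-cyanophenyl member, and O4-O2 is further along than O4-H4 at the transition state of the 4-cyanophenyl member. For the 4-chlorophenyl case, at the transition state of the 4-chlorophenyl member, O4-O2 is further along than H4-O3, and O4-O2 is further along than O4-H4 at the transition state of the 4-chlorophenyl member.

At the end of the step, the reaction energy in electronic energy between the separate, relaxed molecules of the two sides at ωB97M-V/def2-TZVP//B3LYP-D3(BJ)/def2-SVP in the gas phase for the 4-chlorophenyl member, -53.2 kcal/mol, and that for the 4-cyanophenyl member, -53.6 kcal/mol, are about the same. Last, the barrier in electronic energy above the separated molecules at B3LYP-D3(BJ)/def2-SVP in the gas phase for the 4-chlorophenyl member, 9.1 kcal/mol, is higher than that for the 4-cyanophenyl member, 7.8 kcal/mol.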